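`FC(F)(F)[C:6]1=[CH:9][C@@H:7](F)[O:1]1>>FC(F)(F)[C:6](/[CH:9]=[CH:7]/F)=[O:1]`

`COC(=O)c1ccc([C@H:7]2[CH:9]=[C:6](C(F)(F)F)[O:1]2)cc1>>COC(=O)c1ccc(/[CH:7]=[CH:9]/[C:6](C(F)(F)F)=[O:1])cc1`

The two reactions shown share their class: either one, taken from left to right as drawn, is a four-electron ring opening of a 2H-oxete.

Both the fluoro member and the 4-(methoxycarbonyl)phenyl member have the same core on the left-hand side: a four-membered ring of one oxygen and three carbons, carrying a trifluoromethyl group. The ring atoms, in order, are O1, C6, C9 and C7, and C7 closes back onto O1. C6 holds the trifluoromethyl group and is double-bonded to C9, while C7 is the saturated ring carbon. On the right-hand side of both members the ring is gone and an open chain stands in its place: O1 is a carbonyl oxygen on C6, C6 is joined to C9, and C9 is joined to C7. Reading the two sides against each other, the O1-C7 bond breaks. O1-C6 rises to a double bond. C9-C7 rises to a double bond. C6-C9 drops to a single bond. The one group that differs is the one on C7, an atom whose bonds change, and it stands on C7 on both sides. In the fluoro member that group is a single fluorine atom, bonded straight to C7. In the 4-(methoxycarbonyl)phenyl member it is a benzene ring, bonded to C7 through one ring carbon, and its methyl ester sits further off, on the ring carbon opposite that one.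

For both members the reaction energy is taken between the reactant and the product, each at its lowest located minimum, right-hand side less left-hand side; the reaction energies compared are electronic ones, for the gas phase; which member has the lower, that is the more negative, reaction energy is said only for differences above 1.0 kcal/mol; the four numbers rest on the structures optimised at B3LYP-D3(BJ)/def2-SVP. The fluoro member has a reaction energy of -26.6 kcal/mol at B3LYP/def2-SVP, the 4-(methoxycarbonyl)phenyl member one of -32.8 kcal/mol: a difference of 6.2 kcal/mol, and the 4-(methoxycarbonyl)phenyl member lies lower. Taken at B3LYP-D3(BJ)/def2-SVP, the reaction energy is -27.3 kcal/mol in the fluoro member's case and -32.9 kcal/mol in the 4-(methoxycarbonyl)phenyl member's; the 4-(methoxycarbonyl)phenyl member's reaction energy is the lower of the two, by 5.6 kcal/mol. The difference, the 4-(methoxycarbonyl)phenyl member's reaction energy less the fluoro member's, is itself a reaction energy: that of a formal exchange, the 4-(methoxycarbonyl)phenyl member's reaction run forwards and the fluoro member's run backwards. The shifts from B3LYP/def2-SVP to B3LYP-D3(BJ)/def2-SVP are -0.7 kcal/mol (the fluoro member) and -0.1 kcal/mol (the 4-(methoxycarbonyl)phenyl member); the difference was -6.2 kcal/mol and becomes -5.6 kcal/mol: a change of 0.6 kcal/mol. In this class, where 367 pairs of 263 reactions are counted, a reaction energy shifts by 0.6 kcal/mol in the median, a difference by 0.3 kcal/mol (sizes only); eight in ten differences change by 0.6 kcal/mol at most; for the 309 pairs that can be ranked at B3LYP/def2-SVP, the ranking at B3LYP-D3(BJ)/def2-SVP is the same in 296, reversed in none and too close to call in 13; the pairs counted for the class include this pair. For a pair of the class that was not counted, estimate the difference at B3LYP-D3(BJ)/def2-SVP by the one at B3LYP/def2-SVP; eight times out of ten the two lie within 0.6 kcal/mol; the ranking is kept in 296 of 309 ranked pairs; single reaction energies are shifted at least twice as much, 0.6 kcal/mol against 0.3 kcal/mol in the median; agreement between the two settings is counted; the accuracy of either level is a separate matter. In this pair the difference changes by 0.6 kcal/mol, within the rule's 0.6 kcal/mol; the 4-(methoxycarbonyl)phenyl member stays the lower member, at B3LYP/def2-SVP and at B3LYP-D3(BJ)/def2-SVP.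

How often such an estimate holds was counted on some computed cases of the class; for further cases it may hold less often.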